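`C[C@H:7]1[N:5]=[N:2][CH2:1][CH:8]=[C:3]1C1OCCO1`

C7 carries a methyl group and one hydrogen, and its ring neighbour C3 bears the dioxolane ring. On the other side of the nitrogen pair, C1 is a bare methylene joined to C8, which carries one hydrogen. The two nitrogen atoms N2 and N5 are joined by a double bond and link C1 to C7. C3 and C8 share the one carbon-carbon double bond of the ring. The ring of the reactant has six members. The step as drawn is `C[C@H:7]1[N:5]=[N:2][CH2:1][CH:8]=[C:3]1C1OCCO1>>C/[CH:7]=[C:3](\C1OCCO1)[CH:8]=[CH2:1].[N:5]#[N:2]`.

As drawn, from left to right, this step is a retro-Diels-Alder loss of dinitrogen from a 3,6-dihydropyridazine to a diene.

Which bonds have to change? Reading the two sides against each other, C7-N5 and C1-N2 break. C7-C3 rises to a double bond, C8-C1 rises to a double bond, and C3-C8 drops to a single bond. N2 and N5 leave as dinitrogen, and the rest of the ring opens into a chain of four carbon atoms, C7, C3, C8 and C1, with the methyl group on C7 and the dioxolane ring on C3.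

What would the structures lead one to expect of the path? The forecaster reasoned that both carbon-nitrogen bonds would break in a single transition state, so the path should run in one stage. The forecaster argued that the stability of dinitrogen would make the step strongly downhill, and that this should place the transition state early. The two breaking bonds were expected to differ. The forecaster reasoned that C7-N5 would be the weaker of the two because the methyl-bearing C7 would form the better stabilised double bond to C3. C7-N5 should therefore lengthen earlier along the path, and C1-N2 should lag behind it. The forecaster thought that the strength of the forming nitrogen triple bond would lower the cost of stretching two bonds at once, and it inferred a value for the barrier from that.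

Where does the transition state stand, and how high is it? For everything that comes next, unless something else is named, an energy here is an electronic energy at B3LYP-D3(BJ)/def2-SVP in the gas phase, and a barrier is counted from the minimum at the reactant end of the path. By bond order is meant the Wiberg bond order in the IAO basis, by charge the IAO charge.

The transition state is the place to begin. The transition state lies at 27% of the stretch of the path in which the bonds change. What there is to look at are the two carbon-nitrogen bonds that break, each with its length and bond order. In the calculation, 27% into the stretch of the path in which the bonds change, the electronic energy at B3LYP-D3(BJ)/def2-SVP in the gas phase stands at 9.2 kcal/mol above the minimum at the reactant end of the path; C7-N5 is 1.85 Å long (bond order 0.57), C1-N2 is 1.83 Å long (0.59). The height of this transition state comes out as a 9.2 kcal/mol barrier in electronic energy above the minimum at the reactant end of the path at B3LYP-D3(BJ)/def2-SVP in the gas phase. Beside that figure stands a 12.5 kcal/mol barrier in electronic energy above the minimum at the reactant end of the path at ωB97M-V/def2-TZVP//B3LYP-D3(BJ)/def2-SVP in the gas phase.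

On the height of the climb, the blind forecast of 26.0 kcal/mol for the barrier in electronic energy above the minimum at the reactant end of the path at B3LYP-D3(BJ)/def2-SVP in the gas phase lies 16.8 kcal/mol over the calculated value. As for where the transition state stands, the blind forecast that the transition state would be early holds: judged by how far the bond changes have come, the transition state is early.

How far has each of the two breaking bonds come at the transition state? C7-N5 and C1-N2 are about equally far along at the transition state. The midpoint of each change is the next thing to read. C7-N5 reaches half of its change at 34% of the stretch of the path in which the bonds change, and C1-N2 reaches half of its change at 34% of that stretch. The blind forecast that C7-N5 would change before C1-N2 along the path does not hold: along the path C7-N5 and C1-N2 change together.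

How many stages does the energy profile have? The forecast that the path would run in one stage holds: the path runs in one stage.

Further along the stretch in which the bonds change, what is left of C7-N5 and C1-N2? The same two lengths and bond orders are the ones to read. Following the path on, 97% into the stretch of the path in which the bonds change, the electronic energy at B3LYP-D3(BJ)/def2-SVP in the gas phase stands at 19.2 kcal/mol below the minimum at the reactant end of the path; C7-N5 is 2.48 Å long (bond order 0.06), C1-N2 is 2.58 Å long (0.05). At 97% of that stretch the path is not yet at its end: the energy there lies 9.3 kcal/mol above the minimum at the product end of the path. The step as a whole comes out with a reaction energy in electronic energy between the minima at the two ends of the path at B3LYP-D3(BJ)/def2-SVP in the gas phase that comes to -28.5 kcal/mol.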